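`C=[C:5](O)[N:9](C)N[CH:1]=[O:8]`

The bonds that change lie in a ring of four atoms at the saddle point: C1, O8, C5 and N9. In the reactant `C=[C:5](O)[N:9](C)N[CH:1]=[O:8]`, N9 carries a methyl group, the enol carbon C5 and the second nitrogen, which in turn holds the formyl carbon C1 with its oxygen O8. In the product `C=[C:5](O)[O:8][CH:1]1N[N:9]1C`, the enol carbon has passed from nitrogen to oxygen. N9-C5 breaks and C5-O8 forms, while N9-C1 forms and closes a three-membered ring of C1 and the two nitrogens. C1-O8, drawn double in the reactant, drops to a single bond. The whole change is written `C=[C:5](O)[N:9](C)N[CH:1]=[O:8]>>C=[C:5](O)[O:8][CH:1]1N[N:9]1C`.

The stationary points of this step, the saddle point and the minima on both sides of it, were optimised at B3LYP-D3(BJ)/def2-SVP in the gas phase; each further level enters as a single point on those structures. Two questions are open. How high is the barrier of this four-atom exchange, and how does the number differ from one level to the next? A convention comes before any energy: barriers are counted from the minimum at the reactant end of the path; unless something else is named they are given in electronic energy, in the gas phase, at B3LYP-D3(BJ)/def2-SVP.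

For the geometry's own level the calculation finds a 91.3 kcal/mol barrier in electronic energy above the minimum at the reactant end of the path at B3LYP-D3(BJ)/def2-SVP in the gas phase. The accompanying energy of the step is a 36.0 kcal/mol reaction energy in electronic energy between the minima at the two ends of the path at B3LYP-D3(BJ)/def2-SVP in the gas phase.

What does the dispersion term contribute? With that term left out, the same structures yield a 91.1 kcal/mol barrier in electronic energy above the minimum at the reactant end of the path at B3LYP/def2-SVP//B3LYP-D3(BJ)/def2-SVP in the gas phase, along with a 34.4 kcal/mol reaction energy in electronic energy between the minima at the two ends of the path at B3LYP/def2-SVP//B3LYP-D3(BJ)/def2-SVP in the gas phase. On the size of this effect, at B3LYP-D3(BJ)/def2-SVP, in electronic energy, the D3(BJ) dispersion term moves the barrier, counted from the minimum at the reactant end of the path, by 0.2 kcal/mol, which counts as about the same.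

The remaining level differs from the geometry's own in both its functional and its basis set. Here the computed values are an 87.0 kcal/mol barrier in electronic energy above the minimum at the reactant end of the path at ωB97M-V/def2-TZVP//B3LYP-D3(BJ)/def2-SVP in the gas phase and a 31.1 kcal/mol reaction energy in electronic energy between the minima at the two ends of the path at ωB97M-V/def2-TZVP//B3LYP-D3(BJ)/def2-SVP in the gas phase. What is shown concerns these three levels and this one saddle point only: going from B3LYP-D3(BJ)/def2-SVP to ωB97M-V/def2-TZVP//B3LYP-D3(BJ)/def2-SVP, in electronic energy in the gas phase, lowers the barrier, counted from the minimum at the reactant end of the path, by 4.2 kcal/mol.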